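Question: for the step `C[C@H:6]([CH:5]=[O:4])[CH2:7][OH:1]>>C/[CH:6]=[CH:5]/[OH:4].[O:1]=[CH2:7]`, which bonds change, what barrier does the calculation give, and what is to be allowed for on a next step of the same class? Answer: the reactant `C[C@H:6]([CH:5]=[O:4])[CH2:7][OH:1]` is a hydroxy aldehyde in which C6, a stereocentre, bears a methyl group and one hydrogen and joins the aldehyde carbon C5, with its oxygen O4, to the methylene carbon C7, with its hydroxyl oxygen O1. The steps classed with this one are steps that start from one molecule, taken from two public data sets and computed anew; they share one pattern of bonds with it: a hydrogen-oxygen bond forms, a carbon-carbon bond breaks, a hydrogen-oxygen bond breaks, a carbon-carbon single bond becomes a double bond, a carbon-oxygen single bond becomes a double bond and a carbon-oxygen double bond becomes a single bond. Of a structure only the changing bonds, and which of them have an atom in common, decide on membership; 10 non-hydrogen atoms is the largest member's size. The hydrogen H1 changes oxygen: O1-H1 breaks and O4-H1 forms. C6-C7 breaks, and the carbon chain comes apart into two molecules. C7-O1 rises to a double bond. C6-C5 rises to a double bond, and C5-O4 drops to a single bond. At the saddle point the reacting atoms O1, H1, O4, C5, C6 and C7 form a ring of six atoms. The products are formaldehyde `[CH2:7]=[O:1]`, in which C7 is a carbonyl carbon bearing two hydrogens, and the enol `C/[CH:6]=[CH:5]/[OH:4]`, in which C6 bears the methyl group and one hydrogen, C5 bears one hydrogen and the new hydroxyl group, and those two groups stand trans across the new double bond. Gas phase, electronic energies, barriers from the minimum at the reactant end of the path; the geometries come from B3LYP-D3(BJ)/def2-SVP. This step's barrier is 34.2 kcal/mol at B3LYP/def2-SVP and 33.7 kcal/mol at B3LYP-D3(BJ)/def2-SVP: it moves by -0.5 kcal/mol. Over 36 steps of the class, computed alike, that change has a median of -0.5 kcal/mol; its middle eight tenths run from -0.8 kcal/mol to 0.0 kcal/mol: this step lies inside that span. A small median move, -0.5 kcal/mol: the allowance is what to mind; the barrier at B3LYP-D3(BJ)/def2-SVP of a next step computed alike is estimated by its barrier at B3LYP/def2-SVP with the class's median added, give or take 0.5 kcal/mol: of the steps counted, eight of ten or more bear that out. Taken as it is, this step's barrier at B3LYP/def2-SVP misses the one at B3LYP-D3(BJ)/def2-SVP by 0.5 kcal/mol; adding the median gives 33.7 kcal/mol and leaves 0.0 kcal/mol: within the allowance. This step is itself among the 36 steps counted.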